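Read off the drawn structures, the diene `[CH2:9]=[CH:5][C:2](=[CH2:3])Cl` carries a chlorine on C2, an inner carbon, while its ends C3 and C9 are plain methylene groups. The alkene `[CH2:6]=[C:1](C)[N+](=O)[O-]` carries a methyl group and a nitro group on C1; its other carbon, C6, is a methylene end.

Which bonds must change? C9-C1 forms and C3-C6 forms, so a six-membered carbon ring closes. In the product `C[C@@:1]1([N+](=O)[O-])[CH2:9][CH:5]=[C:2](Cl)[CH2:3][CH2:6]1` C5-C2 rises to a double bond, while C9-C5, C2-C3 and C1-C6 drop to single bonds, and C1 holds methyl, nitro and two ring carbons. At the saddle point the reacting atoms form a ring of six atoms, in the exo shape.

How high is the barrier, and in which sense of the word? A convention comes first: unless something else is named, an energy here is an electronic energy at ωB97M-V/def2-TZVP on geometries from B3LYP-D3(BJ)/def2-SVP in the gas phase, and a barrier is counted from the separated molecules. In that convention the calculation finds a 17.3 kcal/mol barrier in electronic energy above the separated molecules at ωB97M-V/def2-TZVP//B3LYP-D3(BJ)/def2-SVP in the gas phase.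

What does zero-point energy do to this number? The same saddle point then stands for a 19.0 kcal/mol barrier in electronic energy with zero-point energy above the separated molecules at ωB97M-V/def2-TZVP//B3LYP-D3(BJ)/def2-SVP in the gas phase.

And the enthalpy? Here the computed value is an 18.4 kcal/mol barrier in enthalpy above the separated molecules at ωB97M-V/def2-TZVP//B3LYP-D3(BJ)/def2-SVP in the gas phase.

What of the free energy? With all vibrations taken as harmonic, the step has a 32.3 kcal/mol barrier in free energy (harmonic, 1 atm) above the separated molecules at ωB97M-V/def2-TZVP//B3LYP-D3(BJ)/def2-SVP in the gas phase. On the geometry level itself, going from electronic energy to free energy (harmonic, 1 atm) at B3LYP-D3(BJ)/def2-SVP in the gas phase raises the barrier, counted from the separated molecules, by 15.0 kcal/mol.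

Does the treatment of the low modes matter? Handled after Grimme, the step shows a 32.6 kcal/mol barrier in free energy (low modes after Grimme, 1 atm) above the separated molecules at ωB97M-V/def2-TZVP//B3LYP-D3(BJ)/def2-SVP in the gas phase.

Which standard state is meant? The standard state of a free energy for dissolved species is a fixed concentration of one mole per litre for each species, in place of a fixed pressure of gas. For that state the harmonic count yields a 30.4 kcal/mol barrier in free energy (harmonic, 1 M) above the separated molecules at ωB97M-V/def2-TZVP//B3LYP-D3(BJ)/def2-SVP in the gas phase.

From where is the climb counted? The two partners can form a complex, which is a starting point of its own. Seen from there, the calculation has a 20.6 kcal/mol barrier in electronic energy above the complex of the two partners at ωB97M-V/def2-TZVP//B3LYP-D3(BJ)/def2-SVP in the gas phase. In free energy the same starting point leads to a 24.8 kcal/mol barrier in free energy (harmonic, 1 M) above the complex of the two partners at ωB97M-V/def2-TZVP//B3LYP-D3(BJ)/def2-SVP in the gas phase.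

How far apart do the two zeros lie on the geometry level? There, counted from the complex of the two partners the barrier in electronic energy at B3LYP-D3(BJ)/def2-SVP in the gas phase is 4.9 kcal/mol higher than counted from the separated molecules. Keep basis-set superposition in mind: with a double-zeta basis, partners that sit close use each other's basis functions, so the complex and the saddle point both come out a few kcal/mol too low relative to the separated molecules.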